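The propyl member: `CCC[N+:8]([BH-:4](C)C)=[CH2:1]>>CCC[N:8]([B:4](C)C)[CH3:1]`

The 3-chlorophenyl member: `C[BH-:4](C)[N+:8](c1cccc(Cl)c1)=[CH2:1]>>C[B:4](C)[N:8](c1cccc(Cl)c1)[CH3:1]`

As drawn, from left to right, either reaction is a hydride shift from boron to carbon in the Lewis adduct of a borane and an imine.

One change separates the two structures: the group on N8 is propyl in the propyl member and 3-chlorophenyl in the 3-chlorophenyl member. Everything else is shared. Each reactant has N8 bonded to three things: C1, a methylene carbon drawn with a double bond to N8; B4, which carries two methyl groups and the hydrogen H4; and the varied group. As drawn, N8 has the formal plus charge and B4 the formal minus. In both members H4-C1 forms, B4-H4 breaks, and C1-N8 drops to a single bond. B4-N8 is drawn as a single bond on both sides. Note for later: the varied group sits on N8, right next to C1 and B4, the two atoms between which H4 passes. N8 keeps its three neighbours. The propyl chain joins N8 through its end carbon; the aryl ring joins N8 through a ring carbon, with the chlorine meta to that carbon. Each product is neutral: C1 is now a methyl group on N8, and B4 is a three-coordinate boron with two methyl groups, still bonded to N8, which keeps its varied group.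

Both kinds of energy rest on the geometries computed at B3LYP-D3(BJ)/def2-SVP, and the harmonic frequencies are computed there too; the numbers compared are barriers at B3LYP-D3(BJ)/def2-SVP in the gas phase; at 1.0 kcal/mol or less a gap counts as too close to call; both members' barriers are counted from the reactant at its lowest located minimum; 298.15 K and 1 atm, ideal gas, are the conditions of the free energies.

The barriers in electronic energy are 28.1 kcal/mol for the propyl member and 24.6 kcal/mol for the 3-chlorophenyl member; between the two lies a gap of 3.5 kcal/mol, the 3-chlorophenyl member being the lower.

In free energy the calculation gives 26.9 kcal/mol for the propyl member and 22.5 kcal/mol for the 3-chlorophenyl member; between the two lies a gap of 4.4 kcal/mol, the 3-chlorophenyl member being the lower.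

Going from electronic energy to free energy, the barrier of the propyl member moves by -1.2 kcal/mol, that of the 3-chlorophenyl member by -2.1 kcal/mol; the gap between the two, counted as the 3-chlorophenyl member's barrier less the propyl member's, changes from -3.5 kcal/mol to -4.4 kcal/mol, by 0.9 kcal/mol.

For the 130 pairs counted in this class, which 95 reactions make up, the sizes of the moves have these medians: 0.8 kcal/mol for a barrier, 0.6 kcal/mol for a gap; for eight of ten gaps the move is 1.3 kcal/mol or less; counted over the 83 pairs whose gap is called in electronic energy: the same order in free energy in 74, the other order in none, too close to call in 9; this pair is one of those counted.

For a further pair of this class, take the gap in electronic energy as the estimate of the gap in free energy, usually to within 1.3 kcal/mol; the barriers themselves move somewhat further: 0.8 kcal/mol in the median against 0.6 kcal/mol, less than twice as far; these numbers leave aside how near the harmonic treatment comes to the truth.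

For this pair the gap's move is 0.9 kcal/mol: within the 1.3 kcal/mol that covers eight cases of ten; the pair's order holds: the 3-chlorophenyl member has the lower barrier in electronic energy and in free energy.

How often such an estimate holds was counted on some computed cases of the class; for further cases it may hold less often.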